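`C=C/[CH:5]=[CH:9]\[CH:3]=[CH:4]/[C:1](C)=[O:7]`

One bond has to be made in this step: C5-O7 forms and closes a ring. Around it the drawn double bonds shift. C5-C9, C3-C4 and C1-O7 each drop to a single bond, while C9-C3 and C4-C1 each rise to a double bond. The open-chain ketone `C=C/[CH:5]=[CH:9]\[CH:3]=[CH:4]/[C:1](C)=[O:7]` thereby becomes the cyclic ether `C=C[C@H:5]1[CH:9]=[CH:3][CH:4]=[C:1](C)[O:7]1`, whose ring counts six atoms and carries a vinyl group on C5 and a methyl group on C1. No atom leaves and none arrives. How high is the saddle point between the two, and how does the quoted height depend on the way it is quoted?

A convention comes first: energies are given in electronic energy at ωB97M-V/def2-TZVP//B3LYP-D3(BJ)/def2-SVP in the gas phase, unless something else is named, and a barrier is counted from the reactant at its lowest located minimum. Under it the ring closure has a 24.1 kcal/mol barrier in electronic energy above the reactant at its lowest located minimum at ωB97M-V/def2-TZVP//B3LYP-D3(BJ)/def2-SVP in the gas phase.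

What happens as the kind of energy is changed? The next kind is a 23.5 kcal/mol barrier in electronic energy with zero-point energy above the reactant at its lowest located minimum at ωB97M-V/def2-TZVP//B3LYP-D3(BJ)/def2-SVP in the gas phase. Thermal terms lead to a 22.8 kcal/mol barrier in enthalpy above the reactant at its lowest located minimum at ωB97M-V/def2-TZVP//B3LYP-D3(BJ)/def2-SVP in the gas phase, and going from electronic energy to enthalpy at B3LYP-D3(BJ)/def2-SVP in the gas phase lowers the barrier, counted from the reactant at its lowest located minimum, by 1.3 kcal/mol. With the entropy term included, the calculation finds a 24.9 kcal/mol barrier in free energy (harmonic, 1 atm) above the reactant at its lowest located minimum at ωB97M-V/def2-TZVP//B3LYP-D3(BJ)/def2-SVP in the gas phase. The change of standard state leaves a 24.9 kcal/mol barrier in free energy (harmonic, 1 M) above the reactant at its lowest located minimum at ωB97M-V/def2-TZVP//B3LYP-D3(BJ)/def2-SVP in the gas phase.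

The soft vibrations can also be handled differently. In the treatment after Grimme, the entropy of each vibration is interpolated between that of a harmonic oscillator and that of a free rotor, the softer the vibration the closer to the rotor, while zero-point energy and enthalpy stay harmonic. For this step it yields a 24.5 kcal/mol barrier in free energy (low modes after Grimme, 1 atm) above the reactant at its lowest located minimum at ωB97M-V/def2-TZVP//B3LYP-D3(BJ)/def2-SVP in the gas phase, and going from electronic energy to free energy (low modes after Grimme, 1 atm) at B3LYP-D3(BJ)/def2-SVP in the gas phase moves the barrier, counted from the reactant at its lowest located minimum, by 0.4 kcal/mol, which counts as about the same.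

What do other levels of theory give for the same structures? Side by side, on the geometries optimised at B3LYP-D3(BJ)/def2-SVP, the saddle point's and those of the minima on both sides, the barrier in electronic energy above the reactant at its lowest located minimum in the gas phase comes to 24.5 kcal/mol at B3LYP-D3(BJ)/def2-SVP, 25.6 kcal/mol at M06-2X/6-311+G(d,p), 26.0 kcal/mol at M06-2X/def2-TZVP, 23.2 kcal/mol at PBE0-D3(BJ)/def2-TZVP and 24.1 kcal/mol at ωB97M-V/def2-TZVP. Against the level of the geometries, going from B3LYP-D3(BJ)/def2-SVP to M06-2X/def2-TZVP//B3LYP-D3(BJ)/def2-SVP, in electronic energy in the gas phase, raises the barrier, counted from the reactant at its lowest located minimum, by 1.5 kcal/mol. In the other direction, going from B3LYP-D3(BJ)/def2-SVP to PBE0-D3(BJ)/def2-TZVP//B3LYP-D3(BJ)/def2-SVP, in electronic energy in the gas phase, lowers the barrier, counted from the reactant at its lowest located minimum, by 1.4 kcal/mol.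

Last comes the medium, treated by continuum models. For toluene, going from the gas phase to the SMD (solvation model based on density) continuum model of toluene at B3LYP-D3(BJ)/def2-SVP, in electronic energy, moves the barrier, counted from the reactant at its lowest located minimum, by 0.8 kcal/mol, which counts as about the same. For acetonitrile, going from the gas phase to the SMD (solvation model based on density) continuum model of acetonitrile at B3LYP-D3(BJ)/def2-SVP, in electronic energy, raises the barrier, counted from the reactant at its lowest located minimum, by 1.2 kcal/mol.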